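A: Start at the carbonyl carbon. In `Clc1ccc([C@@H]2[C@H:4](CN(C)CC2)[CH2:6][C:1](=[O:5])[N:2]([CH3:7])[CH3:3])cc1`, compound P, C1 holds O5, N2 and the methylene carbon C6, and N2 holds the methyl groups C3 and C7.

B: In `c12n(c(c(O)c(n2)C(NCc2ccc(F)cc2)=O)=O)CC[C@@H]1N(C)C([C:11]([N:10]([CH3:12])[CH3:8])=[O:9])=O`, compound Q, C11 holds O9 and N10, and N10 holds the methyl groups C8 and C12. The third neighbour of C11 is a second carbonyl carbon.

A: Each shows a turn about the carbon-nitrogen bond of a tertiary amide.

B: The two are alike in the carbonyl oxygen and in the pair of methyl groups on the nitrogen, and the labels let us track each methyl. They differ at the third neighbour of the carbonyl carbon: a methylene carbon in one, a carbonyl carbon in the other.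

A: These molecules differ in more than the groups next to the axis.

B: Indeed. In compound P, C6 leads to C4 of a six-membered ring that contains a methylated nitrogen, and the ring carbon beside C4 holds a chlorophenyl group. In compound Q, the second carbonyl carbon leads to a methylated nitrogen on a five-membered ring. That ring is fused to a six-membered ring carrying a hydroxyl group, a ring carbonyl and a fluorobenzyl amide.

A: Where do the numbers come from?

B: The neural network potential OrbMol v2 provided the energies and geometries.

A: What do the methyl groups of compound P do?

B: C7 and C3 of compound P trade places: C7 is on the side of O5 at the outset, C3 at the finish. The torsion angle O5-C1-N2-C7 of compound P goes from about -5° at the outset to 64° at the top and to about 170° at the finish. The dihedral angle O5-C1-N2-C3 of compound P goes from about -175° at the outset to -58° at the top and to about 5° at the finish. At the top C7 and C3 of compound P straddle the carbonyl plane and lean toward O5.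

A: And the nitrogen?

B: The angle sum at N2 of compound P is 360° at the outset, about 330° at the top and 359° at the finish. C1-N2 of compound P moves from 1.36 Å through 1.45 Å at the top to 1.36 Å.

A: What about the carbonyl carbon's other bonds?

B: C1-O5 of compound P reads 1.20 Å at the top, against 1.23 Å at the outset and 1.22 Å at the finish. At the top C1-C6 of compound P comes to 1.50 Å; it is 1.52 Å at the outset and 1.52 Å at the finish.

A: Does anything else move?

B: C6-C1 of compound P turns as well on the way. At the top the torsion C4-C6-C1-O5 of compound P comes to 2°; it is about 45° at the outset and about 5° at the finish.

A: What does that journey cost?

B: Gas-phase electronic energy is meant, measured from the starting minimum. The calculation returns a 15.2 kcal/mol barrier for compound P.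

A: A single starting conformer stands behind each barrier.

B: The end of compound P lies at 0.7 kcal/mol against the start, which counts as level.

A: Now the other drawing, with its pair of neighbouring carbonyl groups.

B: C12 and C8 of compound Q trade places: C12 is on the side of O9 at the outset, C8 at the finish. C11-N10 of compound Q moves from 1.34 Å through 1.43 Å at the top to 1.34 Å. The path takes a climb of 21.0 kcal/mol to the saddle point for compound Q. The end of compound Q lies at 0.1 kcal/mol against the start, which counts as level.

A: What was the network taught to imitate?

B: OrbMol v2 was built to copy ωB97M-V with def2-TZVPD.

A: How many summits did the search cover?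

B: Each molecule has one located saddle point here, and others may exist.

A: Which molecule faces the taller climb?

B: Compound Q has the higher barrier, 5.8 kcal/mol above that of compound P.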